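The ketene `O=[C:4]=[C:7](Cl)Cl` carries the oxygen on C4 and two chlorine atoms on C7. The alkyne `CC[C:6]#[C:8]C1CC1` carries an ethyl group on C6 and a cyclopropyl group on C8. The reaction as drawn is `O=[C:4]=[C:7](Cl)Cl.CC[C:6]#[C:8]C1CC1>>CC[C:6]1=[C:8](C2CC2)[C:7](Cl)(Cl)[C:4]1=O`. Two bonds form, C7-C8 and C4-C6, while C7-C4 drops to a single bond and C6-C8 to a double bond. The product `CCC1=C(C2CC2)C(Cl)(Cl)C1=O` holds a four-membered ring, with the ethyl group and the cyclopropyl group on its carbon-carbon double bond and the two chlorine atoms beside its carbonyl group. The step drawn here, read from left to right, is a [2+2] cycloaddition of a ketene with an alkyne to a cyclobutenone.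

How high is the barrier of this step, and is that one number or several? Which value belongs to which kind of energy, and what do other levels of theory give on the same geometries?

The setting, unless another is named: electronic energy, ωB97M-V/def2-TZVP//B3LYP-D3(BJ)/def2-SVP, the gas phase, with a barrier measured from the complex of the two partners. For the saddle point of this step, the calculation finds a barrier of 12.1 kcal/mol above the complex of the two partners, in electronic energy at ωB97M-V/def2-TZVP//B3LYP-D3(BJ)/def2-SVP in the gas phase. The zero-point term comes in next, with a barrier of 11.9 kcal/mol above the complex of the two partners, in electronic energy with zero-point energy at ωB97M-V/def2-TZVP//B3LYP-D3(BJ)/def2-SVP in the gas phase. Enthalpy is the following kind, and the computed value is a barrier of 11.0 kcal/mol above the complex of the two partners, in enthalpy at ωB97M-V/def2-TZVP//B3LYP-D3(BJ)/def2-SVP in the gas phase. Harmonic free energy brings a barrier of 14.7 kcal/mol above the complex of the two partners, in free energy (harmonic, 1 atm) at ωB97M-V/def2-TZVP//B3LYP-D3(BJ)/def2-SVP in the gas phase.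

The treatment of low modes after Grimme places each vibration's entropy between that of a harmonic oscillator and that of a free rotor, the closer to the rotor the softer the vibration, and keeps zero-point energy and enthalpy harmonic. This treatment gives a barrier of 13.5 kcal/mol above the complex of the two partners, in free energy (low modes after Grimme, 1 atm) at ωB97M-V/def2-TZVP//B3LYP-D3(BJ)/def2-SVP in the gas phase. The standard state is the remaining choice, and the harmonic route then has a barrier of 14.7 kcal/mol above the complex of the two partners, in free energy (harmonic, 1 M) at ωB97M-V/def2-TZVP//B3LYP-D3(BJ)/def2-SVP in the gas phase. The route after Grimme has a barrier of 13.5 kcal/mol above the complex of the two partners, in free energy (low modes after Grimme, 1 M) at ωB97M-V/def2-TZVP//B3LYP-D3(BJ)/def2-SVP in the gas phase.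

The structures can now stay fixed while the level of theory changes. On the geometries optimised at B3LYP-D3(BJ)/def2-SVP, the saddle point's and those of the minima on both sides, the barrier in electronic energy above the complex of the two partners in the gas phase comes to 9.4 kcal/mol at B3LYP-D3(BJ)/def2-SVP, 9.2 kcal/mol at B3LYP-D3(BJ)/def2-TZVP, 11.3 kcal/mol at M06-2X/6-311+G(d,p) and 12.1 kcal/mol at ωB97M-V/def2-TZVP. Set against B3LYP-D3(BJ)/def2-SVP, B3LYP-D3(BJ)/def2-TZVP//B3LYP-D3(BJ)/def2-SVP moves the barrier, counted from the complex of the two partners, by 0.2 kcal/mol: the two values count as about the same; both barriers are in electronic energy in the gas phase. Set against B3LYP-D3(BJ)/def2-SVP, M06-2X/6-311+G(d,p)//B3LYP-D3(BJ)/def2-SVP raises the barrier, counted from the complex of the two partners, by 1.9 kcal/mol; both barriers are in electronic energy in the gas phase.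

The step ends in a reaction energy that comes to -55.9 kcal/mol between the minima at the two ends of the path, in electronic energy at B3LYP-D3(BJ)/def2-SVP in the gas phase. It also shows a reaction energy that comes to -54.3 kcal/mol between the minima at the two ends of the path, in electronic energy at ωB97M-V/def2-TZVP//B3LYP-D3(BJ)/def2-SVP in the gas phase.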